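`N#CC[C@:5]1(c2ccccc2)[CH2:8][C:7](=O)[O:9]1>>N#CC[C:5](c1ccccc1)=[CH2:8].O=[C:7]=[O:9]`

`O=[C:7]1[CH2:8][C@@:5](c2ccccc2)(c2ccc(Br)cc2)[O:9]1>>O=[C:7]=[O:9].Brc1ccc([C:5](c2ccccc2)=[CH2:8])cc1`

The pair shown is made of two reactions of a single class: from left to right as drawn, a loss of carbon dioxide from a beta-lactone ([2+2] cycloreversion to an alkene) each time.

The cyanomethyl member and the 4-bromophenyl member share one ring skeleton. Each left-hand side is a single molecule: a four-membered lactone ring with a phenyl group on its quaternary carbon. Within that ring, C5 is bonded to C8 and O9, C8 is a methylene carbon bonded to C7, and C7 is the carbonyl carbon, bonded to O9 and bearing an exocyclic oxygen. Each right-hand side holds two molecules: carbon dioxide, built from C7, O9 and the carbonyl oxygen, and an alkene whose doubly bonded carbons are C5 and C8, with C8 as a methylene end.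

The bond changes are the same for both members. C8-C7 breaks and C5-O9 breaks, and the four-membered ring is gone. C8-C5 rises to a double bond, and O9-C7 rises to a double bond.

One group on C5 is different. In the cyanomethyl member it is a cyanomethyl group, bonded to C5 through its methylene carbon, which carries the cyano group. In the 4-bromophenyl member it is a 4-bromophenyl group, bonded to C5 through a ring carbon, with the bromine at the ring position opposite that carbon. On both sides the group stands on C5, an atom whose bonds change: on the left-hand side on the ring carbon, on the right-hand side on the alkene carbon.

For both members the reaction energy is taken between the separate, relaxed molecules of the two sides, right-hand side less left-hand side; neither kind of energy has structures of its own: structures and harmonic frequencies are those of B3LYP-D3(BJ)/def2-SVP; the reaction energies compared come from the single level B3LYP-D3(BJ)/def2-SVP, for the gas phase; which member has the lower, that is the more negative, reaction energy is said only for differences above 1.0 kcal/mol; each free energy is that of ideal gases at 1 atm and 298.15 K; where one molecule becomes two, vibration is traded for the free motion of a further molecule, and the entropy so gained puts the reaction energy in free energy below the electronic one.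

In electronic energy, -8.8 kcal/mol is computed as the reaction energy of the cyanomethyl member, -12.1 kcal/mol as that of the 4-bromophenyl member; the 4-bromophenyl member's reaction energy is the lower of the two, by 3.3 kcal/mol.

The cyanomethyl member has a reaction energy of -22.3 kcal/mol in free energy, the 4-bromophenyl member one of -24.8 kcal/mol: the 4-bromophenyl member is lower in reaction energy by 2.5 kcal/mol.

The difference, the 4-bromophenyl member's reaction energy less the cyanomethyl member's, is itself a reaction energy: that of a formal exchange, the 4-bromophenyl member's reaction run forwards and the cyanomethyl member's run backwards.

The shifts from electronic energy to free energy are -13.5 kcal/mol (the cyanomethyl member) and -12.7 kcal/mol (the 4-bromophenyl member); that takes the difference from -3.3 kcal/mol to -2.5 kcal/mol: a change of 0.8 kcal/mol.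

The count for this class covers 196 pairs built from 106 reactions: signs aside, the median is 13.7 kcal/mol for a reaction energy's shift and 0.4 kcal/mol for a difference's change, and 0.7 kcal/mol bounds the change in eight pairs out of ten; for the 140 pairs that can be ranked in electronic energy, the ranking in free energy is the same in 133, reversed in none and too close to call in 7; that count includes this pair.

For a pair of the class that was not counted, carry the difference in electronic energy over unchanged; eight times out of ten the difference in free energy lies within 0.7 kcal/mol of that; in 133 of the 140 ranked pairs the lower member stays the same; one reaction energy alone shifts by 13.7 kcal/mol in the median, at least double the 0.4 kcal/mol of a difference; agreement between the two settings is counted; the accuracy of the harmonic treatment is a separate matter.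

In this pair the difference changes by 0.8 kcal/mol, outside the rule's 0.7 kcal/mol; in electronic energy as in free energy, the lower reaction energy belongs to the 4-bromophenyl member.

How often such an estimate holds was counted on some computed cases of the class; for further cases it may hold less often.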